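Five bonds have to change in `COC(OC)[C:5]1=[CH:3][C@H:9](C)[S:1](=O)(=O)[CH2:2]1>>COC(OC)[C:5](/[CH:3]=[CH:9]\C)=[CH2:2].O=[S:1]=O`: C9-S1, C2-S1, C9-C3, C5-C2 and C3-C5. Two of them are plain losses. C9-S1 breaks and C2-S1 breaks, and sulfur leaves the carbon skeleton with its two oxygens. The other three are carbon-carbon bonds that are already there and only change order. C9-C3 rises to a double bond, C5-C2 rises to a double bond, and C3-C5 drops to a single bond.

To a synthetic chemist, this is a cyclic sulfone giving up sulfur dioxide and handing over a diene. Start with the ring as drawn. It has five members, which run S1, C2, C5, C3, C9 and back to S1. Its one double bond lies between C5 and C3. C2 is a methylene carbon attached to sulfur. C9 is also attached to sulfur, and it carries a hydrogen and a methyl group and is a stereocentre. C3 carries one hydrogen. C5 carries the dimethoxymethyl group, whose atoms bear no labels and stand on no list of changing bonds.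

Now read across the arrow. One double bond in a ring becomes two double bonds in an open chain of four carbons, and no ring remains. The diene, `[CH2:2]=[C:5](/[CH:3]=[CH:9]\C)C(OC)OC`, runs C2, C5, C3, C9 along that chain, with the dimethoxymethyl group on C5 and the methyl group on C9. As drawn, C5 and the methyl group stand cis across the C9-C3 double bond. C9 is a doubly bonded carbon in the diene, and the stereocentre of the reactant is gone there. The other product is sulfur dioxide, `O=S=O`.

How high is the pass on the way there?

Each number in a solvent rests on single points at the gas-phase geometries, in electronic energy at B3LYP-D3(BJ)/def2-SVP, and is set against the gas phase; the barrier is counted from the minimum at the reactant end of the path; up to 0.5 kcal/mol counts as about the same. The calculation finds a barrier of 23.3 kcal/mol in the gas phase for this loss of sulfur dioxide. Acetonitrile raises the barrier by 1.8 kcal/mol in the conductor-like model and raises it by 1.7 kcal/mol in SMD. Toluene raises the barrier by 1.1 kcal/mol in the conductor-like model and raises it by 0.8 kcal/mol in SMD. Of the two solvents in the conductor-like model, acetonitrile gives the higher barrier, by 0.7 kcal/mol. The charges are IAO charges. The labelled atoms as drawn are S1 and the four ring carbons C2, C5, C3 and C9, and at them C9-S1 and C2-S1 break, C9-C3 and C5-C2 rise to double bonds, and C3-C5 drops to a single bond. The labelled atoms bear 0.68 e less charge, whatever its sign, at the transition state than at the reactant end of the path. In every 100 steps computed alike whose labelled atoms bear over 0.10 e less charge, signs aside, at the transition state, acetonitrile in the conductor-like model lowers the barrier in 31, raises it in 33 and leaves it about the same in 36: this step belongs to the 33 with the higher barrier; in SMD acetonitrile raises this step's barrier. With the geometries unchanged, a better level, ωB97M-V/def2-TZVP, gives this step a gas-phase barrier of 39.2 kcal/mol.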